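`O=[C:7]=[C:1](Cl)Cl.CC(C)(C(=O)C(F)(F)F)[C:8]#[CH:5]>>CC(C)(C(=O)C(F)(F)F)[C:8]1=[CH:5][C:1](Cl)(Cl)[C:7]1=O`

`O=[C:7]=[C:1](Cl)Cl.CC(C)(c1ccoc1)[C:8]#[CH:5]>>CC(C)(c1ccoc1)[C:8]1=[CH:5][C:1](Cl)(Cl)[C:7]1=O`

The two reactions drawn here belong to one class: read from left to right, each is a [2+2] cycloaddition of a ketene with an alkyne to a cyclobutenone.

Same in both reactions: the ketene partner, dichloroketene. Its central carbon C7 is double-bonded to oxygen and to C1, and C1 carries two chlorines. The alkyne end is also the same. C5 is the terminal alkyne carbon with its hydrogen, and C8 is the internal alkyne carbon, joined to a quaternary carbon that bears two methyl groups. In both the trifluoroacetyl member and the 3-furyl member, C1-C5 forms and C7-C8 forms, giving two new carbon-carbon bonds, and no bond breaks as drawn. C1-C7 drops to a single bond. C8-C5 is a triple bond in the alkyne and a double bond in the product.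

The one group that is changed is the fourth substituent on the quaternary carbon. In the trifluoroacetyl member it is a ketone carbonyl carrying a trifluoromethyl group. In the 3-furyl member it is a furan ring, attached through a ring carbon that is not bonded to the ring oxygen. C8 gains a bond, its neighbour the quaternary carbon gains none, and the changed group hangs on that neighbour, off the reacting atoms and one carbon away from C8.

Each product is a cyclobutenone, with a ring of four carbons. Around that ring stand C7 as the ring ketone, C1 with both chlorines, C5 with its hydrogen, and C8 with the side chain. The side chain's changed group is drawn intact in each product.

The barriers are given in electronic energy, all of them at B3LYP-D3(BJ)/def2-SVP; either member's barrier starts from the separated molecules; no lower barrier is named where the two lie within 1.0 kcal/mol; one set of geometries, from the gas phase, serves both media.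

In the gas phase one finds a barrier of 10.0 kcal/mol for the trifluoroacetyl member and of 8.8 kcal/mol for the 3-furyl member: the two lie 1.2 kcal/mol apart, and the 3-furyl member has the lower barrier.

In a conductor-like polarizable continuum model of acetonitrile the calculation gives 6.9 kcal/mol for the trifluoroacetyl member and 6.1 kcal/mol for the 3-furyl member; with 0.8 kcal/mol between the two, the barriers are too close to call.

With the change of medium the trifluoroacetyl member's barrier moves by -3.1 kcal/mol and the 3-furyl member's by -2.7 kcal/mol; the 3-furyl member's barrier less the trifluoroacetyl member's makes a gap of -1.2 kcal/mol before the change and of -0.8 kcal/mol after, a move of 0.4 kcal/mol.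

Over 66 counted pairs, made of 62 reactions of this class, a gap moves by 0.7 kcal/mol in the median where a barrier moves by 1.7 kcal/mol (sizes alone), and by 1.4 kcal/mol or less in eight pairs of ten; of the 55 pairs whose gap is called in the gas phase, the order in the conductor-like model of acetonitrile is the same in 49, the reverse in none and too close to call in 6; this pair is one of those counted.

When a further pair of the class is taken up, the gap in the conductor-like model of acetonitrile is estimated as the gap in the gas phase, plus or minus 1.4 kcal/mol in eight cases of ten; a barrier by itself moves by 1.7 kcal/mol in the median, at least twice as far as a gap (0.7 kcal/mol); what is counted is what the change of medium does to a pair's gap, not the error of the continuum model.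

This pair's gap moves by 0.4 kcal/mol, within the allowance of 1.4 kcal/mol; and the order that is called in the gas phase cannot be called in the conductor-like model of acetonitrile.

How often such an estimate holds was counted on some computed cases of the class; for further cases it may hold less often.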